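At the reactant end of the path every bond still stands as drawn on the left of the reaction: `CC(=O)[C:2]#[N+:8][O-:1].C/[N:5]=[CH:3]/CC(F)(F)F>>CC(=O)[C:2]1=[N:8][O:1][C@@H:3](CC(F)(F)F)[N:5]1C`. As drawn, from left to right, this step is a 1,3-dipolar cycloaddition of a nitrile oxide to an imine.

In the nitrile oxide, C2 carries the acetyl group and is triply bonded to N8, and N8 carries O1. The formal charges sit on these last two atoms, plus on N8 and minus on O1. In the imine, N5 carries a methyl group and is doubly bonded to C3, and C3 carries a hydrogen and a methylene group that bears the trifluoromethyl group.

Two bonds form, C2-N5 and O1-C3. Each ties an atom of the nitrile oxide to an atom of the imine, and a ring of five atoms closes: C2, N8, O1, C3 and N5. N5-C3 drops to a single bond. C2-N8 is drawn as a double bond in the ring. N5 ends with three single bonds, to C2, to C3 and to the methyl group, and the formal charges on N8 and O1 are gone.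

Now the path itself. From here on, unless something else is named, an energy here is an electronic energy at B3LYP-D3(BJ)/def2-SVP in the gas phase, and a barrier is counted from the complex of the two partners. For the bonds, by bond order is meant the Wiberg bond order in the IAO basis.

Where does the transition state lie? The transition state comes at 23% of the stretch of the path in which the bonds change. The bonds to look at there are C2-N5 and O1-C3: at 23% of the stretch of the path in which the bonds change the electronic energy at B3LYP-D3(BJ)/def2-SVP in the gas phase is 14.2 kcal/mol above the complex of the two partners, with C2-N5 at 2.01 Å (bond order 0.34), O1-C3 at 2.54 Å (0.13).

How far have the bond changes come at that saddle point? Judged by how far the bond changes have come at the transition state, 23% on average (under 40% early, over 60% late), the transition state is early; the per cent of the stretch says where it lies on the way, which is another measure.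

How high is the climb to it? It comes out as a 14.2 kcal/mol barrier in electronic energy above the complex of the two partners at B3LYP-D3(BJ)/def2-SVP in the gas phase. Beside it stands a 16.3 kcal/mol barrier in electronic energy above the complex of the two partners at ωB97M-V/def2-TZVP//B3LYP-D3(BJ)/def2-SVP in the gas phase.

Do C2-N5 and O1-C3 change together, or one after the other? Along the path O1-C3 lags behind C2-N5. Along the same stretch, C2-N5 reaches half of its change at 32% of the stretch of the path in which the bonds change, while O1-C3 reaches half of its change at 70% of that stretch. The path runs in two stages through a single transition state, with no minimum between them.

Then O1-C3 is the bond to look at, with C2-N5 beside it: at 75% of the stretch of the path in which the bonds change the electronic energy at B3LYP-D3(BJ)/def2-SVP in the gas phase is 9.5 kcal/mol below the complex of the two partners, with C2-N5 at 1.45 Å (bond order 0.97), O1-C3 at 1.90 Å (0.55).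

The point at 75% of that stretch is not the path's end: its energy stands 17.3 kcal/mol above the minimum at the product end of the path. The calculation gives a reaction energy in electronic energy between the minima at the two ends of the path at B3LYP-D3(BJ)/def2-SVP in the gas phase that comes to -26.8 kcal/mol. On the same geometries the more reliable ωB97M-V/def2-TZVP gives this step a reaction energy of -34.9 kcal/mol.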